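The question is to follow the step `CS(=O)(=O)[N:3]=[N+:2]=[N-:4].COC(=O)[CH:6]=[CH2:8]>>COC(=O)[C@H:6]1[N:4]=[N:2][N:3](S(C)(=O)=O)[CH2:8]1` along its path and to state where the transition state lies and how high the barrier stands.

In the azide `CS(=O)(=O)[N:3]=[N+:2]=[N-:4]` the chain of three nitrogens runs N3, N2, N4. N3 is the end that carries the methanesulfonyl group, bonded through its sulfur; N2 is the middle atom; N4 is the free end, with nothing on it but its bond to N2. In the alkene `[CH2:8]=[CH:6]C(=O)OC` the double bond joins C6 and C8. C6 bears one hydrogen and the methyl ester group, whose carbonyl carbon is bonded directly to C6; C8 is a methylene end with only its two hydrogens.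

The product `COC(=O)[C@@H:6]1[CH2:8][N:3](S(C)(=O)=O)[N:2]=[N:4]1` holds a ring of five atoms. Two bonds form: N3-C8 joins the nitrogen with the sulfonyl group to the methylene end, and N4-C6 joins the free nitrogen to the carbon with the ester group. N3-N2 drops to a single bond, and C8-C6 drops to a single bond. In the ring as drawn, N3 keeps its methanesulfonyl group, C6 keeps its ester group, and N2 and N4 are joined by a double bond.

The step drawn here, read from left to right, is a 1,3-dipolar cycloaddition of an azide to an alkene.

As for the energies below, unless something else is named, barriers are counted from the complex of the two partners and given in electronic energy, in the gas phase, at B3LYP-D3(BJ)/def2-SVP. As for the bonds, by bond order is meant the Wiberg bond order in the IAO basis.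

The atoms to watch along the path are N3 with C8 and N4 with C6. In the calculation, the point at 2% of the stretch of the path in which the bonds change has an electronic energy at B3LYP-D3(BJ)/def2-SVP in the gas phase of 7.5 kcal/mol above the complex of the two partners, with 2.48 Å for N3-C8 (bond order 0.07), 2.74 Å for N4-C6 (0.04).

The ring of reacting atoms at the transition state has five members, N3, N2, N4, C6 and C8, and the carbonyl group on C6 is s-cis there: its oxygen stands on the same side of its bond to C6 as the double bond C8-C6.

Along the path the bonds change in one stage.

Where does the transition state lie? 46% of the stretch of the path in which the bonds change lies before the transition state.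

How high does it stand? The calculation finds a barrier that comes to 17.6 kcal/mol above the complex of the two partners, in electronic energy at B3LYP-D3(BJ)/def2-SVP in the gas phase. Beside it stands a barrier that comes to 20.8 kcal/mol above the complex of the two partners, in electronic energy at ωB97M-V/def2-TZVP//B3LYP-D3(BJ)/def2-SVP in the gas phase.

How far have the two forming bonds come at the transition state? At the transition state the two forming bonds stand, on average, at 37% of their change in bond order; under 40% counts as early and over 60% as late, so it is early; the per cent of the stretch measures something else, the place on the way.

Then the bonds to read are again N3-C8 and N4-C6.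

The point at 74% of the stretch of the path in which the bonds change has an electronic energy at B3LYP-D3(BJ)/def2-SVP in the gas phase of 7.3 kcal/mol above the complex of the two partners, with 1.71 Å for N3-C8 (bond order 0.77), 1.97 Å for N4-C6 (0.64). The path goes on beyond the point at 74% of that stretch: the energy there is still 22.7 kcal/mol above the minimum at the product end of the path. The step has a -15.4 kcal/mol reaction energy between the minima at the two ends of the path, in electronic energy at B3LYP-D3(BJ)/def2-SVP in the gas phase.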